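`CC(=O)N(C)[C:5]1=[CH:4][C@@H:7](C)[S:2](=O)(=O)[CH2:8]1`

A: What stays the same in both reactions is the five-membered ring: S2 with its two oxygens, C7 with its methyl group, C8 as a methylene, and the double bond between C4 and C5. Here it is with the acetyl(methyl)amino group on C5: `CC(=O)N(C)[C:5]1=[CH:4][C@@H:7](C)[S:2](=O)(=O)[CH2:8]1`. The trimethylsiloxy member carries its group in that same place: `C[Si](C)(C)O[C:5]1=[CH:4][C@@H:7](C)[S:2](=O)(=O)[CH2:8]1`.

B: And what happens to that ring?

A: For the acetyl(methyl)amino member, the step as drawn is `CC(=O)N(C)[C:5]1=[CH:4][C@@H:7](C)[S:2](=O)(=O)[CH2:8]1>>CC(=O)N(C)[C:5](/[CH:4]=[CH:7]/C)=[CH2:8].O=[S:2]=O`. C7-S2 and C8-S2 break, and sulfur dioxide leaves. C5-C8 rises to a double bond, as does C7-C4, and C4-C5 drops to a single bond. The open-chain diene remains, and the trimethylsiloxy member goes the same way.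

B: Where does the changed group sit relative to those atoms?

A: On C5, which keeps its three neighbours. It stands next to C8, an atom that loses a bond. C7 lies beyond C4.

B: Two questions, then. What does the exchange do to the barrier? And where does the transition state respond: at C8-S2, at C7-S2, or at both?

A: Energies first. The setting, unless another is named: electronic energy, ωB97M-V/def2-TZVP//B3LYP-D3(BJ)/def2-SVP, the gas phase, with a barrier measured from the reactant at its lowest located minimum. In the calculation, going from the trimethylsiloxy member to the acetyl(methyl)amino member raises the barrier in electronic energy above the reactant at its lowest located minimum at ωB97M-V/def2-TZVP//B3LYP-D3(BJ)/def2-SVP in the gas phase by 3.2 kcal/mol, from 29.4 kcal/mol to 32.6 kcal/mol.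

B: Now the transition states. C8-S2 is the breaking bond next to the group. How long is it in each?

A: C8-S2 at the transition state of the trimethylsiloxy member, 2.05 Å, is shorter than that bond at the transition state of the acetyl(methyl)amino member, 2.10 Å. For what comes next, the bond orders are of Wiberg's kind, in the IAO basis, at B3LYP-D3(BJ)/def2-SVP.

B: How far has that bond come, then?

A: The share of its change in bond order that C8-S2 has made at the transition state of the acetyl(methyl)amino member, 40%, is larger than that at the transition state of the trimethylsiloxy member, 34%.

B: Then C7-S2, beyond C4 from the group.

A: The distances come out like this: C7-S2 at the transition state of the trimethylsiloxy member, 2.43 Å, is shorter than that bond at the transition state of the acetyl(methyl)amino member, 2.47 Å. As for its progress, the share of its change in bond order that C7-S2 has made at the transition state of the trimethylsiloxy member, 60%, and that at the transition state of the acetyl(methyl)amino member, 63%, are about the same.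

B: Within each member, which of the two bonds is further along?

A: At the transition state of the trimethylsiloxy member, C8-S2 is less advanced than C7-S2. Turning to the other member, at the transition state of the acetyl(methyl)amino member, C7-S2 is further along than C8-S2.

B: Where does the saddle point sit on the path?

A: The transition state is central in both members.

B: And where does the step end?

A: The reaction energy in electronic energy between the separate, relaxed molecules of the two sides at ωB97M-V/def2-TZVP//B3LYP-D3(BJ)/def2-SVP in the gas phase for the trimethylsiloxy member, 16.6 kcal/mol, and that for the acetyl(methyl)amino member, 17.0 kcal/mol, are about the same.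

B: One check remains: the barriers at the geometry's own level?

A: The barrier in electronic energy above the reactant at its lowest located minimum at B3LYP-D3(BJ)/def2-SVP in the gas phase for the trimethylsiloxy member, 15.1 kcal/mol, is lower than that for the acetyl(methyl)amino member, 19.2 kcal/mol.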